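`FC(F)(F)[C:6]#[N+:2][O-:7].CC[C:3](C)=[CH2:4]>>CC[C@@:3]1(C)[C:6](C(F)(F)F)=[N:2][O:7][CH2:4]1`

`Br[C:6]#[N+:2][O-:7].CC[C:3](C)=[CH2:4]>>CC[C@@:3]1(C)[C:6](Br)=[N:2][O:7][CH2:4]1`

As drawn, from left to right, either reaction is a 1,3-dipolar cycloaddition of a nitrile oxide to an alkene.

The two structures differ at one position: the group on C6 of the nitrile oxide is a trifluoromethyl group in the trifluoromethyl member and a bromine atom in the bromo member. The alkene is the same molecule in both reactions. Its double bond joins C3, which carries a methyl and an ethyl group, to the methylene end C4. In the nitrile oxide, the atoms run from C6 through N2 to O7, with a triple bond drawn between C6 and N2, a formal positive charge on N2 and a formal negative charge on O7. In either member two bonds form: C6-C3 and O7-C4. The drawing marks no bond as broken outright. C3-C4 drops to a single bond, and C6-N2, triple as drawn in the nitrile oxide, is double as drawn in the product. The varied group stands directly on C6, an atom of the new bond C6-C3. Each product is a five-membered ring of C3, C6, N2, O7 and C4, with C6 doubly bonded to N2 and still bearing its group, and with C3 bearing the methyl and the ethyl group. Each product is drawn with one configuration at C3.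

A barrier means, for both members, the height above the separated molecules; no lower barrier is named where the two lie within 1.0 kcal/mol; all barriers here are electronic energies from one level, B3LYP-D3(BJ)/def2-SVP; the geometries come from the gas phase for both media. For the trifluoromethyl member the barrier in the gas phase is 9.2 kcal/mol, for the bromo member it is 7.7 kcal/mol: the bromo member has the lower one, by 1.5 kcal/mol. In a conductor-like polarizable continuum model of toluene the calculation gives 9.8 kcal/mol for the trifluoromethyl member and 8.6 kcal/mol for the bromo member: the bromo member has the lower one, by 1.2 kcal/mol. Set against the gas phase, the conductor-like model of toluene moves the trifluoromethyl member's barrier by +0.6 kcal/mol and the bromo member's by +0.9 kcal/mol; with its sign, as the bromo member's barrier less the trifluoromethyl member's, the gap reads -1.5 kcal/mol and then -1.2 kcal/mol: a move of 0.3 kcal/mol. For the 781 pairs counted in this class, which 884 reactions make up, a single barrier moves by a median of 0.9 kcal/mol, the gap of a pair by a median of 0.2 kcal/mol, signs left aside; eight of ten gaps keep within 0.4 kcal/mol; 445 of the pairs have a gap that is called in the gas phase: in the conductor-like model of toluene the order is kept in 420 of these, turned round in none and too close to call in 25; this pair is among those counted. As for a further pair of this class, the gap in the conductor-like model of toluene is usually found within 0.4 kcal/mol of the gap in the gas phase; against a gap's 0.2 kcal/mol, a barrier's own median move is 0.9 kcal/mol: twice as much or more; these numbers are on the change of medium alone, not on how true the continuum model is. With 0.3 kcal/mol, the move of this pair's gap lies within the 0.4 kcal/mol that eight of ten keep; the order of the two holds, with the bromo member the lower in the gas phase as in the conductor-like model of toluene.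

How often such an estimate holds was counted on some computed cases of the class; for further cases it may hold less often.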